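In `[CH:7]#[C:4][C@@H:9]([O:2][CH:1]=[CH2:6])C1CCC1` the carbon C9 carries three groups beside its hydrogen: a cyclobutyl ring, the terminal alkyne built from C4 and C7, and the oxygen O2 of a vinyl ether whose carbons are C1 and C6. Both C6 and C7 are unsubstituted ends. Read as a chain, the reacting atoms run C6, C1, O2, C9, C4, C7. Going to `[O:2]=[CH:1][CH2:6][CH:7]=[C:4]=[CH:9]C1CCC1`, C6-C7 forms and O2-C9 breaks. C1-C6 drops to a single bond, C4-C7 drops to a double bond, C1-O2 rises to a double bond, and C9-C4 rises to a double bond as well, so an aldehyde and an allene appear. The cyclobutyl ring is drawn the same on both sides.

From the structures alone, the forecaster reasoned that all bonds would reorganise in one cyclic pass with no separation of charge. It reasoned that the height of the saddle point should therefore be that of a thermal pericyclic shift. The secondary alkyl group on the carbon that gives up oxygen was expected to ease the climb somewhat. Giving up the triple bond for an allene was expected to make the climb harder than in the all-alkene analogue. For the energy balance, the forecaster argued that the new carbonyl group should outweigh the cost of the allene, so that the reaction should be clearly downhill.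

A convention comes before any number: energies are given in electronic energy at ωB97M-V/def2-TZVP//B3LYP-D3(BJ)/def2-SVP in the gas phase, unless something else is named, and a barrier is counted from the reactant at its lowest located minimum. For this rearrangement the calculation finds a barrier of 31.6 kcal/mol in electronic energy above the reactant at its lowest located minimum at ωB97M-V/def2-TZVP//B3LYP-D3(BJ)/def2-SVP in the gas phase. On that quantity, the blind forecast of 31.0 kcal/mol for the barrier in electronic energy above the reactant at its lowest located minimum at ωB97M-V/def2-TZVP//B3LYP-D3(BJ)/def2-SVP in the gas phase lies 0.6 kcal/mol under the calculated value and counts as a hit. The energy balance between the two sides is a -20.4 kcal/mol reaction energy in electronic energy between the separate, relaxed molecules of the two sides at ωB97M-V/def2-TZVP//B3LYP-D3(BJ)/def2-SVP in the gas phase. The blind forecast of -17.0 kcal/mol for the reaction energy in electronic energy between the separate, relaxed molecules of the two sides at ωB97M-V/def2-TZVP//B3LYP-D3(BJ)/def2-SVP in the gas phase lies 3.4 kcal/mol over the calculated value.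

The same saddle point can be counted from another starting point. Following the path back from it leads to a minimum of its own, and from there the result is a barrier of 30.2 kcal/mol in electronic energy above the minimum at the reactant end of the path at ωB97M-V/def2-TZVP//B3LYP-D3(BJ)/def2-SVP in the gas phase.

Next, the geometries are kept and the level is changed: on the geometries optimised at B3LYP-D3(BJ)/def2-SVP, the saddle point's and those of the minima on both sides, the barrier in electronic energy above the reactant at its lowest located minimum in the gas phase comes to 26.4 kcal/mol at B3LYP-D3(BJ)/def2-SVP, 25.5 kcal/mol at B3LYP-D3(BJ)/def2-TZVP, 32.0 kcal/mol at M06-2X/6-311+G(d,p), 31.7 kcal/mol at ωB97X-D/def2-TZVP and 31.6 kcal/mol at ωB97M-V/def2-TZVP. Against the level of the geometries themselves, set against B3LYP-D3(BJ)/def2-SVP, B3LYP-D3(BJ)/def2-TZVP//B3LYP-D3(BJ)/def2-SVP moves the barrier, counted from the reactant at its lowest located minimum, by 0.9 kcal/mol, which counts as about the same, both in electronic energy in the gas phase. For a second functional, set against B3LYP-D3(BJ)/def2-SVP, M06-2X/6-311+G(d,p)//B3LYP-D3(BJ)/def2-SVP raises the barrier, counted from the reactant at its lowest located minimum, by 5.6 kcal/mol, both in electronic energy in the gas phase. For a third, set against B3LYP-D3(BJ)/def2-SVP, ωB97X-D/def2-TZVP//B3LYP-D3(BJ)/def2-SVP raises the barrier, counted from the reactant at its lowest located minimum, by 5.2 kcal/mol, both in electronic energy in the gas phase.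

The medium is the remaining variable. In the polar case, going from the gas phase to the SMD (solvation model based on density) continuum model of acetonitrile at B3LYP-D3(BJ)/def2-SVP, in electronic energy, moves the barrier, counted from the reactant at its lowest located minimum, by 0.3 kcal/mol, which counts as about the same. With the other solvent, going from the gas phase to the SMD (solvation model based on density) continuum model of toluene at B3LYP-D3(BJ)/def2-SVP, in electronic energy, moves the barrier, counted from the reactant at its lowest located minimum, by 0.8 kcal/mol, which counts as about the same.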